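`CC(=O)N(C)[CH2:1][C:2](=O)[N:9]=[N+:4]=[N-:3]`

The carbonyl carbon C2 carries the azide group through N9 on one side and the methylene carbon C1 on the other. C1 is also bonded to a nitrogen that bears a methyl group and an acetyl group. Comparing the two sides of the step, C1-C2 breaks, C1-N9 forms, N9-N4 breaks and C2-N9 rises to a double bond, while N4 and N3 leave as dinitrogen.

The step drawn here, read from left to right, is a Curtius rearrangement.

The forecaster reasoned that the three bond changes should run in one concerted event that would avoid a free nitrene. Donation from the amide lone pair into the bridging carbon should lower the barrier a little, but the acetyl carbonyl should mute that donation. The forecaster argued that the conjugated ground state of the azide would hold the barrier up. For the energy of the whole step, the forecaster reasoned that the strong triple bond of dinitrogen and the cumulated isocyanate would make the step strongly downhill. The weak nitrogen-nitrogen bond and the exchange of a carbon-carbon bond for a carbon-nitrogen bond would be the cost, and the adjacent amide nitrogen should stabilise the isocyanate further.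

The level is ωB97M-V/def2-TZVP//B3LYP-D3(BJ)/def2-SVP in the gas phase and the energies are given in electronic energy, unless something else is named; a barrier is counted from the reactant at its lowest located minimum. The calculation finds a barrier in electronic energy above the reactant at its lowest located minimum at ωB97M-V/def2-TZVP//B3LYP-D3(BJ)/def2-SVP in the gas phase that comes to 29.7 kcal/mol. The blind forecast of 27.0 kcal/mol for the barrier in electronic energy above the reactant at its lowest located minimum at ωB97M-V/def2-TZVP//B3LYP-D3(BJ)/def2-SVP in the gas phase lies 2.7 kcal/mol under the calculated value.

For the separated products, the isocyanate `CC(=O)N(C)CN=C=O` and dinitrogen, the calculation has a reaction energy in electronic energy between the separate, relaxed molecules of the two sides at ωB97M-V/def2-TZVP//B3LYP-D3(BJ)/def2-SVP in the gas phase that comes to -53.9 kcal/mol. On the energy of the whole step, the blind forecast of -44.0 kcal/mol for the reaction energy in electronic energy between the separate, relaxed molecules of the two sides at ωB97M-V/def2-TZVP//B3LYP-D3(BJ)/def2-SVP in the gas phase lies 9.9 kcal/mol over the calculated value.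

The saddle point can also be rescored on unchanged geometries. Across the levels at hand, the barrier in electronic energy above the reactant at its lowest located minimum in the gas phase, always with the saddle point and the minima on both sides as optimised at B3LYP-D3(BJ)/def2-SVP, comes to 34.6 kcal/mol at B3LYP-D3(BJ)/def2-SVP, 30.2 kcal/mol at B3LYP/6-31G(d), 33.0 kcal/mol at M06-2X/6-31G(d), 35.1 kcal/mol at PBE0-D3(BJ)/def2-TZVP and 29.7 kcal/mol at ωB97M-V/def2-TZVP. Each shift is then read from the level of the geometries. In the first comparison, going from B3LYP-D3(BJ)/def2-SVP to B3LYP/6-31G(d)//B3LYP-D3(BJ)/def2-SVP, in electronic energy in the gas phase, lowers the barrier, counted from the reactant at its lowest located minimum, by 4.4 kcal/mol. In the second, going from B3LYP-D3(BJ)/def2-SVP to M06-2X/6-31G(d)//B3LYP-D3(BJ)/def2-SVP, in electronic energy in the gas phase, lowers the barrier, counted from the reactant at its lowest located minimum, by 1.5 kcal/mol. In the third, going from B3LYP-D3(BJ)/def2-SVP to PBE0-D3(BJ)/def2-TZVP//B3LYP-D3(BJ)/def2-SVP, in electronic energy in the gas phase, moves the barrier, counted from the reactant at its lowest located minimum, by 0.5 kcal/mol, which counts as about the same.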